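Question: for the reaction `CC(C)(C)OC(=O)[CH:4]=[N+:3]=[N-:8].CS[CH:7]=[CH2:1]>>CS[C@@H:7]1[N:8]=[N:3][C@H:4](C(=O)OC(C)(C)C)[CH2:1]1`, which bonds change, and how high is the barrier of this step?

Answer: two bonds have to be made, C4-C1 and N8-C7, and none has to be broken; C4-N3 drops to a single bond, and C1-C7 drops to a single bond. The diazo ester `CC(C)(C)OC(=O)[CH:4]=[N+:3]=[N-:8]` brings the chain of C4, N3 and N8. C4 carries one hydrogen and the tert-butyl ester group, N3 bears the formal positive charge and N8 the formal negative charge. The vinyl sulfide `[CH2:1]=[CH:7]SC` brings the two carbons C7 and C1. C7 carries one hydrogen and the methylthio group, and C1 is the methylene end. The labels settle which end meets which: C4 bonds to the methylene end C1, and N8 bonds to C7, the carbon that bears sulfur.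

Walking round the product `CS[C@H:7]1[CH2:1][C@@H:4](C(=O)OC(C)(C)C)[N:3]=[N:8]1` gives C7, N8, N3, C4, C1 and then C7 again: a five-membered ring. The ring keeps the methylthio group on C7 and the ester group on C4, and both of these carbons are stereocentres as drawn. C1 links them as the ring's methylene. N3 and N8 are joined by a double bond in the ring and carry no formal charge there. No hydrogen moves anywhere in the step.

At the saddle point of this step the reacting atoms C4, N3, N8, C7 and C1 form a ring of five atoms, and the calculation describes the ester carbonyl group in that structure as s-trans to the reacting double bond beside it. How high is the barrier to it?

Energies are electronic, at B3LYP-D3(BJ)/def2-SVP; the barrier is counted from the complex of the two partners; each number in a solvent rests on single points at the gas-phase geometries and is set against the gas phase; 0.5 kcal/mol or less counts as about the same. For this step the calculation gives a barrier of 20.9 kcal/mol in the gas phase. Acetonitrile raises the barrier by 0.6 kcal/mol in the conductor-like model and raises it by 0.5 kcal/mol in SMD: the second counts as about the same as in the gas phase. Toluene raises the barrier by 0.3 kcal/mol in the conductor-like model and raises it by 0.1 kcal/mol in SMD: both count as about the same as in the gas phase. Between the two solvents in the conductor-like model the barrier differs by 0.3 kcal/mol, which counts as about the same. By charge is meant the IAO charge. The labelled atoms are the diazo carbon C4, the nitrogens N3 and N8, and the vinyl carbons C7 and C1: C4-C1 and N8-C7 form at them, C4-N3 and C1-C7 drop to single bonds, and N3-N8 is drawn double on both sides of the arrow. The labelled atoms bear 0.25 e less charge, whatever its sign, at the transition state than at the reactant end of the path. Of every 100 steps computed alike whose labelled atoms bear over 0.10 e less charge, signs aside, at the transition state, acetonitrile in the conductor-like model lowers the barrier in 31, leaves it about the same in 36 and raises it in 33: this step is one of the 33 with the higher barrier; in SMD acetonitrile leaves this step's barrier about the same.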